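A: The forecaster's first thought on seeing `O=[CH:8][NH:3]CO` was that this would be an elimination through a small ring. It reasoned that two strong bonds to hydrogen would have to give at once, and that only one new bond between the hydrogens and some extra carbon-nitrogen bonding would come back in return.

B: Let me read the drawing myself. H8 sits on C8, the formyl carbon, and H3 sits on N3, which also carries the hydroxymethyl group. In the products, `O=C=NCO` and `[H][H]`, both hydrogens are gone from the heavy atoms.

A: Yes. C8-H8 breaks, N3-H3 breaks, and H3-H8 forms. The reacting atoms H3, N3, C8 and H8 make a ring of four atoms at the transition state.

B: What did the forecaster make of the groups around that ring?

A: The forecaster thought that the carbonyl oxygen would leave C8 somewhat positive and so weaken its hold on H8. It reasoned that the nitrogen lone pair would be leaning toward the carbonyl from the beginning, which should prepare the carbon-nitrogen bond for its new role. The forecaster judged that both effects would take something off the cost. The hydroxymethyl group was thought to be a spectator, one that should shift the barrier only slightly downward.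

B: And the look of the saddle point?

A: The forecaster assumed that the products would lie above the reactant in energy, and it concluded that the transition state should therefore be late. It pictured the two hydrogens close to each other, with their bond expected to be only somewhat stretched beyond its final length. The bond from C8 to H8 was expected to be clearly stretched.

B: Then to the calculation.

The saddle point and the energies are the RGD1 data set's: electronic energies at B3LYP-D3/TZVP in the gas phase, each side as the set optimised it, each molecule on its own. The set assigned the saddle point to this reaction with a trained classifier and reports no path followed from it at a DFT level. Bond orders (Wiberg, IAO basis) and IAO charges are ours, at B3LYP-D3(BJ)/def2-SVP on the set's geometries.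

A: Geometry comes ahead of energy. For the pair of hydrogens the optimised saddle point has an H3-H8 distance of 0.99 Å at the transition state.

B: On that distance: the forecast of 0.96 Å for H3-H8 is 0.03 Å shorter than the calculated value and counts as a hit.

A: The formyl carbon and its hydrogen show a C8-H8 distance of 1.48 Å.

B: The forecast of 1.48 Å for C8-H8 is exactly the calculated value and counts as a hit. What about the third side of the ring?

A: There the structure has an N3-H3 distance of 1.39 Å. The fourth side, between the two heavy atoms, comes with an N3-C8 bond order of 1.53.

B: Lengths are one view. How far has each bond changed by its bond order?

A: For the two breaking bonds: C8-H8 has made 57% of its change in bond order, and N3-H3 has made 64% of its change in bond order. For the forming one, H3-H8 has made 35% of its change in bond order.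

B: So how does the new bond stand against the old ones?

A: C8-H8 is further along than H3-H8 at the transition state, and at the transition state, H3-H8 is less advanced than N3-H3. As a summary figure, on average the three forming and breaking bonds stand at 52% of their change in bond order at the transition state.

B: Which brings us to the character of the saddle point: the blind forecast that the transition state would be late does not hold: this is a central transition state.

A: Now the energies. The two sides of the reaction are separated by a reaction energy of 29.3 kcal/mol.

B: And for adding dihydrogen back to the isocyanate product?

A: That direction meets a reverse barrier above the separate products that comes to 57.0 kcal/mol.

B: What does the forward direction cost?

A: The computed answer for the elimination is an 86.3 kcal/mol barrier above the reactant.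

B: As for the height, the blind forecast of 78.0 kcal/mol for the barrier lies 8.3 kcal/mol under the calculated value.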